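Which bonds have to be made and which broken in `Cc1cc(F)c[n:2][c:8]1[N:6]=[N+:9]=[N-:3]>>Cc1cc(F)c[n:2]2[c:8]1[n:6][n:9][n:3]2`?

The step drawn here, read from left to right, is an azide-tetrazole ring closure.

As drawn, one bond forms, N2-N3, and none breaks. The new bond joins the ring nitrogen N2 to N3, the terminal nitrogen of the azide group.

What does the reactant carry at these atoms? It has a pyridine ring with N2 as its ring nitrogen. C8, a neighbour of N2, holds the azide chain through N6. The chain runs N6, N9, N3, with a formal positive charge on N9 and a formal negative charge on N3. The other ring neighbour of C8 bears a methyl group, and a fluorine stands on a ring carbon one atom removed from N2.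

What is new in the product? A five-membered ring of N2, C8, N6, N9 and N3 now shares N2 and C8 with the six-membered ring. N2 bears three ring bonds, N3 is bonded to N2 and N9, and the formal charges are gone. C8-N6 gains double-bond character.

Barriers from the reactant at its lowest located minimum, in electronic energy, in the gas phase, on geometries optimised at B3LYP-D3(BJ)/def2-SVP.

23.8 kcal/mol at M06-2X/def2-TZVP, 20.3 kcal/mol at ωB97M-V/def2-TZVP: this step's barrier moves by -3.5 kcal/mol between the two.

The class's own record, 430 steps computed alike: a median move of -3.4 kcal/mol, eight of ten from -3.6 kcal/mol to -2.9 kcal/mol: this step lies inside that span.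

On a next step computed alike the M06-2X/def2-TZVP barrier and the class's median together estimate the barrier that ωB97M-V/def2-TZVP would give, allowance 0.5 kcal/mol: eight of ten or more of the counted steps lay inside.

The bare distance between this step's two barriers is 3.5 kcal/mol; counting the median in, the sum is 20.4 kcal/mol, the distance 0.1 kcal/mol: within the allowance.

The 430 steps counted do not include this step.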